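The 1,3-dioxolan-2-yl member: `c1ccc([C:5]2=[CH:3][C:1](=[O:2])[C:8](=[O:9])[O:7]2)c(C2OCCO2)c1>>c1ccc([C:5]([CH:3]=[C:1]=[O:2])=[O:7])c(C2OCCO2)c1.[C-:8]#[O+:9]`. The 4-pyridyl member: `c1ccc([C:5]2=[CH:3][C:1](=[O:2])[C:8](=[O:9])[O:7]2)c(-c2ccncc2)c1>>c1ccc([C:5]([CH:3]=[C:1]=[O:2])=[O:7])c(-c2ccncc2)c1.[C-:8]#[O+:9]`. Read from left to right, both reactions drawn here are of one class: each is a loss of carbon monoxide from a furan-2,3-dione to an alpha-oxoketene.

The two structures differ in one group on the benzene ring. In the 1,3-dioxolan-2-yl member that group is a saturated five-membered ring with two oxygens, joined to the benzene ring through the carbon between them. In the 4-pyridyl member it is a six-membered ring with one nitrogen, joined through the carbon opposite that nitrogen.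

The starting molecule is a furan-2,3-dione: a five-membered ring of four carbons and one oxygen, with two carbonyl groups side by side and one ring double bond. Going round the ring, C5 is double-bonded to C3, C3 is joined to the carbonyl carbon C1, which bears O2, C1 is joined to the carbonyl carbon C8, which bears O9, and O7 links C8 back to C5. C5 carries the benzene ring. The changed group stands ortho on that benzene ring, on the carbon next to the one that bears C5. It sits on no atom that gains or loses a bond, and next to none: two benzene carbons lie between it and C5.

In both members O7-C8 and C8-C1 break, and no bond forms. C8 and O9 come off as carbon monoxide. O7-C5 rises to a double bond, C3-C5 drops to a single bond, C1-C3 rises to a double bond and C8-O9 rises to a triple bond. The organic product is the open-chain alpha-oxoketene: C5 is a ketone carbon bearing O7 and the benzene ring, and C3 links it to the ketene carbon C1, which keeps O2.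

Gaps of 1.0 kcal/mol or less are left uncalled; the two barriers have the same kind of zero: the reactant at its lowest located minimum; the numbers compared are electronic energies at B3LYP-D3(BJ)/def2-SVP; the energies in both media rest on the geometries optimised in the gas phase. The 1,3-dioxolan-2-yl member's barrier stands at 29.9 kcal/mol and the 4-pyridyl member's at 28.7 kcal/mol in the gas phase; between the two lies a gap of 1.2 kcal/mol, the 4-pyridyl member being the lower. The 1,3-dioxolan-2-yl member comes to a barrier of 32.9 kcal/mol in a conductor-like polarizable continuum model of acetonitrile, the 4-pyridyl member to one of 31.2 kcal/mol; between the two lies a gap of 1.7 kcal/mol, the 4-pyridyl member being the lower. Set against the gas phase, the conductor-like model of acetonitrile moves the 1,3-dioxolan-2-yl member's barrier by +3.0 kcal/mol and the 4-pyridyl member's by +2.5 kcal/mol: the gap (the 4-pyridyl member's barrier less the 1,3-dioxolan-2-yl member's) goes from -1.2 kcal/mol to -1.7 kcal/mol and so moves by 0.5 kcal/mol. With 345 pairs of 238 reactions of this class counted, a single barrier moves by a median of 3.0 kcal/mol, the gap of a pair by a median of 0.4 kcal/mol, signs left aside; eight of ten gaps stay within 0.9 kcal/mol; of the 196 pairs whose gap is called in the gas phase, the order in the conductor-like model of acetonitrile is the same in 183, the reverse in none and too close to call in 13; this pair is among those counted. As for a further pair of this class, the gap in the gas phase carries over to the conductor-like model of acetonitrile as it is, within 0.9 kcal/mol in eight cases of ten; the barriers themselves move at least twice as far: 3.0 kcal/mol in the median against 0.4 kcal/mol; the 0.9 kcal/mol comes from the spread of the gaps' moves and says nothing of the error of the continuum model. With 0.5 kcal/mol, the move of this pair's gap lies within the allowance of 0.9 kcal/mol; and the order stands: the lower barrier is the 4-pyridyl member's in the gas phase and in the conductor-like model of acetonitrile.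

How often such an estimate holds was counted on some computed cases of the class; for further cases it may hold less often.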